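Notes to self, starting from the drawing. The dipole is `[O-:6][N+:7]#[C:1]Br`, with bromine on C1, then N7, then O6. The alkene partner of the acetamido member is `[CH2:3]=[C:4](C)NC(C)=O`: C3 is a bare methylene end, and C4 carries a methyl group and an acetamido group bound through its nitrogen. The acetyl member has `[CH2:3]=[C:4](C)C(C)=O`, with an acetyl group on C4 in that place, bound through its carbonyl carbon. The group that varies therefore sits directly on an atom that gains a bond. The step as drawn for the acetamido member is `Br[C:1]#[N+:7][O-:6].CC(=O)N[C:4](C)=[CH2:3]>>CC(=O)N[C@:4]1(C)[O:6][N:7]=[C:1](Br)[CH2:3]1`. C1-C3 forms, O6-C4 forms, C1-N7 drops from a triple to a double bond, and C3-C4 drops to a single bond. Those two new bonds close a five-membered ring.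

The forecaster reasoned that the acetamido nitrogen would feed its lone pair into the alkene. It reasoned that this would concentrate density at C3, in a matched pairing with the electrophilic dipole carbon C1. The forecaster expected the acetyl group to withdraw density and leave C3 electron-poor, a mismatch with C1. The forecaster expected the acetamido member to have the lower barrier, and it guessed a size for the gap.

Unless something else is named, an energy here is an electronic energy at ωB97M-V/def2-TZVP on geometries from B3LYP-D3(BJ)/def2-SVP in the gas phase and a barrier is counted from the complex of the two partners. The blind forecast that the acetamido member would have the lower barrier does not hold: the barrier in electronic energy above the complex of the two partners at ωB97M-V/def2-TZVP//B3LYP-D3(BJ)/def2-SVP in the gas phase for the acetyl member, 12.3 kcal/mol, is lower than that for the acetamido member, 16.1 kcal/mol. On the size of the gap, the blind forecast of 3.0 kcal/mol for the gap by which the acetamido member would lie below the other, both barriers taken in electronic energy above the complex of the two partners at ωB97M-V/def2-TZVP//B3LYP-D3(BJ)/def2-SVP in the gas phase, came out 6.8 kcal/mol too large. With acetamido in place of acetyl on C4, the barrier in electronic energy above the complex of the two partners at ωB97M-V/def2-TZVP//B3LYP-D3(BJ)/def2-SVP in the gas phase of the acetamido member lies 3.8 kcal/mol above that of the acetyl member.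

Now the transition states. Both have the reacting atoms in a ring of five atoms, and the acetyl member's is s-cis, with the oxygen of the non-reacting carbonyl group on the same side of its bond to C4 as the double bond C3-C4. The varied group stands on C4. The bond to ask about next is O6-C4. O6-C4 at the transition state of the acetamido member, 2.63 Å, is longer than that bond at the transition state of the acetyl member, 2.53 Å. Bond orders are Wiberg bond orders in the IAO basis, at B3LYP-D3(BJ)/def2-SVP. Across the pair, the transition state is early in both members. Then C1-C3, along with how far each forming bond has come. The two members are about the same in the C1-C3 distance, the share of its change in bond order that C1-C3 has made and the share of its change in bond order that O6-C4 has made, all at the transition state.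

The step ends in the ring `CC(=O)N[C@@]1(C)CC(Br)=NO1` for the acetamido member and `CC(=O)[C@]1(C)CC(Br)=NO1` for the acetyl member. For that end of the path, the reaction energy in electronic energy between the minima at the two ends of the path at ωB97M-V/def2-TZVP//B3LYP-D3(BJ)/def2-SVP in the gas phase for the acetamido member, -52.7 kcal/mol, is higher than that for the acetyl member, -54.5 kcal/mol.

Does the O6-C4 distance at the transition state go along with the barrier here?

In this pair the lower barrier in electronic energy above the complex of the two partners at ωB97M-V/def2-TZVP//B3LYP-D3(BJ)/def2-SVP in the gas phase goes with the shorter O6-C4 distance at the transition state.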